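Bonds to make in `[CH2:5]=[N+:6]=[N-:3].COc1ccccc1[C:2]#[C:4]C>>COc1ccccc1[C:2]1=[C:4](C)[CH2:5][N:6]=[N:3]1`: C5-C4 and N3-C2. Nothing on the drawing breaks outright: C5-N6 drops to a single bond, and C4-C2 goes from a triple bond on the left to a double bond on the right.

Now who is who. C5 is the methylene carbon of the diazo compound, N6 the central nitrogen with the formal plus charge, N3 the terminal nitrogen with the formal minus charge. On the other partner, C4 carries the methyl group and C2 carries the benzene ring, whose ortho position holds the methoxy group. The alkyne carbons C2 and C4 are joined to each other and each has one substituent, so the two new bonds land on different ends of C4-C2. The methylene carbon ends up on the methyl-bearing alkyne carbon, and the terminal nitrogen on the aryl-bearing one.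

The drawn product has a five-membered ring. The aryl group stays on C2 and the methyl group on C4, C5 is now the ring's methylene carbon, and N6 stands between C5 and N3, joined to both. Both formal charges are gone from the drawing on the right. Nothing on the benzene ring or the methoxy group changes.

As drawn, from left to right, this step is a 1,3-dipolar cycloaddition of a diazo compound to an alkyne.

Things to pin down along the path: the height of the top, the place of the transition state, the order of the two new bonds. The conventions for these notes: energies are given in electronic energy at B3LYP-D3(BJ)/def2-SVP in the gas phase and a barrier is counted from the complex of the two partners, unless something else is named. Same for the bonds: by bond order is meant the Wiberg bond order in the IAO basis, by charge the IAO charge.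

Look at the pairs C5 with C4 and N3 with C2: once 3% of the stretch of the path in which the bonds change lies behind, the electronic energy at B3LYP-D3(BJ)/def2-SVP in the gas phase has come to 15.4 kcal/mol above the complex of the two partners; C5-C4 measures 2.55 Å (bond order 0.08), N3-C2 measures 2.67 Å (0.05).

How high is the top of the path? The calculation finds a 22.3 kcal/mol barrier above the complex of the two partners, in electronic energy at B3LYP-D3(BJ)/def2-SVP in the gas phase. Beside it stands a 24.2 kcal/mol barrier above the complex of the two partners, in electronic energy at ωB97M-V/def2-TZVP//B3LYP-D3(BJ)/def2-SVP in the gas phase.

Where does the transition state lie? The transition state comes at 28% of the stretch of the path in which the bonds change.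

How far have the forming bonds come at that point? At the transition state the two forming bonds stand, on average, at 26% of their change in bond order; under 40% counts as early and over 60% as late, so it is early; the per cent of the stretch measures something else, the place on the way.

Do C5-C4 and N3-C2 change together or one after the other? Along the path N3-C2 lags behind C5-C4. Per bond: C5-C4 has made half of its change by 38% of the stretch of the path in which the bonds change, and N3-C2 has made half of its change by 58% of that stretch. The path has a single stage.

Back to C5-C4 and N3-C2: once 98% of the stretch of the path in which the bonds change lies behind, the electronic energy at B3LYP-D3(BJ)/def2-SVP in the gas phase has come to 31.0 kcal/mol below the complex of the two partners; C5-C4 measures 1.51 Å (bond order 1.00), N3-C2 measures 1.57 Å (0.97).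

From the point at 98% of that stretch the energy has 12.7 kcal/mol yet to fall to the minimum at the product end of the path. In the calculation the step has a reaction energy of -43.7 kcal/mol between the minima at the two ends of the path, in electronic energy at B3LYP-D3(BJ)/def2-SVP in the gas phase.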